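Take the first thought a forecaster would have on seeing the two structures below: six carbons should form one cyclic array of electrons. Here they are, class: `c1ccc(C[C@@H:4]([CH2:3][CH:1]=[CH2:7])[CH:5]=[CH2:6])cc1>>c1ccc(C/[CH:4]=[CH:5]/[CH2:6][CH2:7][CH:1]=[CH2:3])cc1`. The step drawn here, read from left to right, is a Cope rearrangement. Read the drawing with me. C7-C6 forms and C3-C4 breaks. C1-C3 rises to a double bond, and so does C4-C5. C7-C1 drops to a single bond, and so does C5-C6.

What would a boat cost? In a boat the two allyl halves would lie eclipsed. That should bring their central carbons into repulsion, and the forecaster judged that this would cost energy compared with a chair. The terminal carbons should also overlap less favourably, the forecaster reasoned.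

And what about the substituent? You can see that the only one is a benzyl group on C4. The forecaster argued that a methylene would insulate the phenyl ring from the cyclic array, so the group should act as an alkyl group. Such a group should weaken C3-C4 and ease its stretching, and the barrier should come down a little from that of the unsubstituted parent. The forecaster concluded that the barrier should reflect both effects, with the boat pushing it up and the benzyl group easing it.

What would the transition state look like? The forecaster expected the group to nudge it toward a more dissociative geometry with both partial bonds long. The breaking C3-C4 should be somewhat longer than the forming C7-C6, and the transition state should sit in the middle of the path.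

Now to the calculation, where here the level is ωB97M-V/def2-TZVP//B3LYP-D3(BJ)/def2-SVP in the gas phase, energies are told in electronic energy and a barrier is measured from the reactant at its lowest located minimum, save where something else is named. The path computed for this step runs through the boat saddle point. How high is the climb? It comes out as a barrier of 47.3 kcal/mol above the reactant at its lowest located minimum, in electronic energy at ωB97M-V/def2-TZVP//B3LYP-D3(BJ)/def2-SVP in the gas phase. The blind forecast of 39.0 kcal/mol for the barrier in electronic energy above the reactant at its lowest located minimum at ωB97M-V/def2-TZVP//B3LYP-D3(BJ)/def2-SVP in the gas phase turned out 8.3 kcal/mol too low. Across the whole step you then have a reaction energy of -0.5 kcal/mol between the reactant and the product, each at its lowest located minimum, in electronic energy at ωB97M-V/def2-TZVP//B3LYP-D3(BJ)/def2-SVP in the gas phase.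

Let us turn to the geometry. For the new bond the optimised path has a C7-C6 distance of 1.55 Å at the product end of the path and a C7-C6 distance of 2.25 Å at the transition state. The forecast of 2.08 Å for C7-C6 turned out 0.17 Å too short. For the bond that breaks, you find a C3-C4 distance of 1.55 Å at the reactant end of the path and a C3-C4 distance of 2.24 Å at the transition state. The forecast of 2.12 Å for C3-C4 turned out 0.12 Å too short, which counts as a hit.

Next come charges and bond orders, and bond orders are Wiberg bond orders in the IAO basis and charges are IAO charges, at B3LYP-D3(BJ)/def2-SVP. Look at the ends of the new bond: you read a charge of -0.30 e on C7 at the reactant end of the path and a charge of -0.27 e on C7 at the transition state. The partner atom has a charge of -0.29 e on C6 at the reactant end of the path and a charge of -0.27 e on C6 at the transition state. At the ends of the bond that breaks, you read a charge of -0.23 e on C3 at the reactant end of the path and a charge of -0.28 e on C3 at the transition state. Its partner has a charge of -0.08 e on C4 at the reactant end of the path and a charge of -0.10 e on C4 at the transition state.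

What do the bonds of the ring carry at the saddle point? You find a C7-C6 bond order of 0.38 and a C3-C4 bond order of 0.38. Around C1 there are a C1-C3 bond order of 1.47 and a C7-C1 bond order of 1.49. Around C5 there are a C4-C5 bond order of 1.44 and a C5-C6 bond order of 1.50.

The saddle point has a single imaginary frequency of 487i cm-1. Of the stretching of the two forming and breaking bonds in the imaginary mode, C7-C6 makes up 55%. How far have the bonds come? C7-C6 has covered 38% of the way to its product bond order at the transition state, and C3-C4 has covered 61% of the way to its product bond order. The two forming and breaking bonds have made 49% of their change in bond order on average, and the calculation has a synchronicity of 0.77 at the transition state. The path runs in one stage. And the place of the saddle point on that path: the blind forecast that the transition state would be central holds: the transition state is central.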